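The dipole `C[N+:3](=[CH2:4])[CH2-:9]` has a methyl group on N3, which bears the formal positive charge. N3 is double-bonded to the methylene end C4 and single-bonded to the other methylene end, C9, which bears the formal negative charge. The alkene `C/[CH:1]=[CH:8]/CO` has its double bond between C1 and C8, drawn trans. C1 carries a methyl group and C8 a hydroxymethyl group, and each of the two also carries one hydrogen.

The reaction as drawn is `C[N+:3](=[CH2:4])[CH2-:9].C/[CH:1]=[CH:8]/CO>>C[N:3]1[CH2:4][C@H:1](C)[C@@H:8](CO)[CH2:9]1`. C4 joins the carbon with the methyl group, C1, and C9 joins the carbon with the hydroxymethyl group, C8. The drawn product `C[C@H:1]1[CH2:4][N:3](C)[CH2:9][C@@H:8]1CO` holds a five-membered ring through N3, C4, C1, C8 and C9, with no formal charge on N3 or C9. N3 keeps its methyl group and is joined by single bonds to C4 and C9. C4-C1 and C9-C8 are the new bonds. C4-N3 drops to a single bond, and C1-C8 drops to a single bond. C1 and C8 are stereocentres in the drawing, each with its own substituent on the ring.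

As drawn, from left to right, this step is a 1,3-dipolar cycloaddition of an azomethine ylide to an alkene.

Following these bonds takes a scale of energy and a measure of bonding. What follows is electronic energy at B3LYP-D3(BJ)/def2-SVP in the gas phase, with each barrier counted from the complex of the two partners, wherever nothing else is named. The bond orders are of Wiberg's kind, in the IAO basis.

Where does the transition state lie? 39% of the stretch of the path in which the bonds change lies before the transition state. Is it early or late? Early or late is judged here by the bond orders: on average the two forming bonds have come 29% of their way at the transition state (early under 40%, late over 60%), which makes it early; the place on the way, in per cent of the stretch, is a second measure. The path has a single stage.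

The transition state is the exo one, named by the methyl group on C1, and its reacting atoms form a ring of five atoms. The atom pairs to watch there are C4 with C1 and C9 with C8. 39% of the way along the stretch of the path in which the bonds change, the electronic energy at B3LYP-D3(BJ)/def2-SVP in the gas phase lies 6.8 kcal/mol above the complex of the two partners; C4-C1 measures 2.29 Å (bond order 0.33), C9-C8 measures 2.53 Å (0.27).

How high does the saddle point stand? The climb comes out as a 6.8 kcal/mol barrier above the complex of the two partners, in electronic energy at B3LYP-D3(BJ)/def2-SVP in the gas phase. Beside it stands a 7.9 kcal/mol barrier above the complex of the two partners, in electronic energy at ωB97M-V/def2-TZVP//B3LYP-D3(BJ)/def2-SVP in the gas phase.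

What do C4-C1 and C9-C8 look like once the saddle point is passed? 97% of the way along the stretch of the path in which the bonds change, the electronic energy at B3LYP-D3(BJ)/def2-SVP in the gas phase lies 35.7 kcal/mol below the complex of the two partners; C4-C1 measures 1.61 Å (bond order 0.94), C9-C8 measures 1.78 Å (0.89). At 97% of that stretch the path is not yet at its end: the energy there lies 17.5 kcal/mol above the minimum at the product end of the path. The calculation gives a reaction energy of -53.2 kcal/mol between the minima at the two ends of the path, in electronic energy at B3LYP-D3(BJ)/def2-SVP in the gas phase. For steps of this kind the more reliable ωB97M-V/def2-TZVP puts the reaction energy about 9 kcal/mol lower than B3LYP-D3(BJ)/def2-SVP does, which would make it about -62 kcal/mol for this step.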